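`COC(=O)C[C:8]#[N+:9][S-:2].NC(=O)[CH:6]=[CH2:7]>>COC(=O)C[C:8]1=[N:9][S:2][C@H:6](C(N)=O)[CH2:7]1`

`Fc1ccccc1[C:8]#[N+:9][S-:2].NC(=O)[CH:6]=[CH2:7]>>NC(=O)[C@@H:6]1[S:2][N:9]=[C:8](c2ccccc2F)[CH2:7]1`

The two reactions drawn here belong to one class: read from left to right, each is a 1,3-dipolar cycloaddition of a nitrile sulfide to an alkene.

What stays the same in both reactions is the alkene partner, acrylamide: a carbon-carbon double bond between C6 and C7, with C6 bearing the primary amide group and C7 a bare methylene end. Also the same is the reacting chain of the nitrile sulfide, C8, N9 and S2, drawn with a triple bond from C8 to N9, a positive charge on N9 and a negative charge on S2.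

In both the (methoxycarbonyl)methyl member and the 2-fluorophenyl member, two bonds form: C8-C7 and S2-C6. No bond breaks as drawn. C7-C6 drops to a single bond, and C8-N9, triple in the nitrile sulfide, is drawn double in the product.

The one group that is changed sits on C8, an atom that gains a bond. In the (methoxycarbonyl)methyl member, C8 bears a methylene carbon, and that carbon bears a methyl ester group. In the 2-fluorophenyl member, C8 bears a benzene ring directly, with a fluorine on the ring carbon next to the one bonded to C8.

Each product has a five-membered ring made of one sulfur, one nitrogen and three carbons. Round the ring the atoms run S2, C6, C7, C8, N9 and back to S2. C6 keeps the amide group, C7 is a ring methylene, C8 keeps the changed group, and the charges drawn on N9 and S2 are gone.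

Two barriers that lie 1.0 kcal/mol or less apart count as too close to call; no structure is optimised anew for either level: the geometries are those of B3LYP-D3(BJ)/def2-SVP; electronic energy and the gas phase hold for every barrier here; for either member a barrier is the height above the separated molecules.

The (methoxycarbonyl)methyl member comes to a barrier of 5.5 kcal/mol at M06-2X/def2-TZVP, the 2-fluorophenyl member to one of 7.2 kcal/mol, a gap of 1.7 kcal/mol with the (methoxycarbonyl)methyl member as the lower.

At ωB97M-V/def2-TZVP, the (methoxycarbonyl)methyl member has a barrier of 4.1 kcal/mol and the 2-fluorophenyl member one of 5.8 kcal/mol; the (methoxycarbonyl)methyl member's is the lower by 1.7 kcal/mol.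

From M06-2X/def2-TZVP to ωB97M-V/def2-TZVP the (methoxycarbonyl)methyl member's barrier moves by -1.4 kcal/mol and the 2-fluorophenyl member's by -1.4 kcal/mol: taken as the 2-fluorophenyl member's barrier less the (methoxycarbonyl)methyl member's, the gap is +1.7 kcal/mol before the change and after, no move to the tenth.

Over 1,039 counted pairs, made of 586 reactions of this class, 1.3 kcal/mol is the median size of a barrier's move and 0.3 kcal/mol that of a gap's; eight of ten gaps move by 0.5 kcal/mol or less; where the gap is called at M06-2X/def2-TZVP, in 696 pairs, the order holds at ωB97M-V/def2-TZVP in 641, turns in none and is too close to call in 55; this pair is among those counted.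

For a further pair of this class, the gap at M06-2X/def2-TZVP carries over to ωB97M-V/def2-TZVP as it is, within 0.5 kcal/mol in eight cases of ten; a single barrier is another matter: its median move, 1.3 kcal/mol, is at least twice the gap's, 0.3 kcal/mol; these numbers leave aside how near either level comes to the truth.

The gap of this pair moves by 0.0 kcal/mol, which lies within the 0.5 kcal/mol of eight in ten; the order of the two holds, with the (methoxycarbonyl)methyl member the lower at M06-2X/def2-TZVP as at ωB97M-V/def2-TZVP.

How often such an estimate holds was counted on some computed cases of the class; for further cases it may hold less often.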